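Given `C[Si](C)(C)Oc1ccc(-[c:5]2[n:3][s:4][c:1](=O)[o:8]2)cc1>>C[Si](C)(C)Oc1ccc([C:5]#[N+:3][S-:4])cc1.O=[C:1]=[O:8]`, which bonds give way, and how high is the barrier?

The forecaster reasoned that the five-membered ring would open across two bonds at once. It thought that nothing outside the ring would take part.

The step drawn here, read from left to right, is a loss of carbon dioxide from a 1,3,4-oxathiazol-2-one to a nitrile sulfide.

Read the drawing atom by atom. The ring runs from C5 to N3, on to S4, then to C1 and O8, and back to C5. C1 carries the carbonyl oxygen, and C5 carries the benzene ring, whose para position holds the silyl ether oxygen. The bonds that must break are C5-O8 and S4-C1. C1 departs with O8 and the carbonyl oxygen as carbon dioxide, and the chain of C5, N3 and S4 stays on the benzene ring.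

Those two bonds looked very different to the forecaster. The forecaster judged S4-C1 to be long and weak from the start. It reasoned that the large sulfur could carry negative charge as this bond parted. In the forecaster's view the carbonyl carbon would take up the linear form of carbon dioxide readily. The forecaster pictured C5-O8 as a short bond in a conjugated ring, reinforced by the aryl group on C5. It concluded that S4-C1 should carry the greater stretch at the transition state, and that C5-O8 should go only somewhat past an ordinary carbon-oxygen single bond.

For the energy, the forecaster reasoned that the barrier would be the price of breaking two sigma bonds, partly repaid by the pi systems of carbon dioxide and the carbon-nitrogen triple bond. It expected the nitrile sulfide to be a high-energy product. Bond breaking on one side would run ahead of the other, and the product side would lie only moderately above or below the start. The forecaster concluded that the transition state should stand in the middle of the path.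

Now to the calculation. Its saddle point has a single imaginary frequency of 393i cm-1.

Take the carbon-oxygen bond of the ring, where the optimised structures have C5-O8 at 1.37 Å at the reactant end of the path and C5-O8 at 2.07 Å at the transition state.

The forecast of 1.85 Å for C5-O8 came out 0.22 Å too short.

Across the ring, the same two points of the path have S4-C1 at 1.79 Å at the reactant end of the path and S4-C1 at 2.17 Å at the transition state.

The forecast of 2.35 Å for S4-C1 came out 0.18 Å too long.

Lengths are one measure of a bond, and bond orders are another. The charges are IAO charges and the bond orders are of Wiberg's kind, in the IAO basis, at B3LYP-D3(BJ)/def2-SVP. The saddle point carries a C5-O8 bond order of 0.26 at the transition state and an S4-C1 bond order of 0.54. The same structure has a C5-N3 bond order of 2.22 and a C1-O8 bond order of 1.54.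

The atoms bound for carbon dioxide can be followed by their charges, and the calculation has C1 with a charge of 0.37 e at the reactant end of the path and C1 with a charge of 0.51 e at the transition state. Its partner in the ring shows O8 with a charge of -0.30 e at the reactant end of the path and O8 with a charge of -0.44 e at the transition state.

How far along is the step at the saddle point? C5-O8 stands at 75% of its change in bond order, and S4-C1 stands at 48% of its change in bond order. On average the two breaking bonds stand at 61% of their change in bond order.

The blind forecast that the transition state would be central does not hold: the saddle point is late.

The motion over the saddle can be split between the two bonds as well: C5-O8 makes up 61% of the stretching of the two breaking bonds in the imaginary mode, and S4-C1 makes up 39% of the stretching of the two breaking bonds in the imaginary mode. At the transition state, C5-O8 is further along than S4-C1. The path runs in one stage.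

That leaves the energy. Unless something else is named, an energy here is an electronic energy at ωB97M-V/def2-TZVP on geometries from B3LYP-D3(BJ)/def2-SVP in the gas phase, and a barrier is counted from the minimum at the reactant end of the path. For the two ends of the path, the calculation sets down a reaction energy of 17.0 kcal/mol in electronic energy between the minima at the two ends of the path at ωB97M-V/def2-TZVP//B3LYP-D3(BJ)/def2-SVP in the gas phase.

Then comes the barrier itself. With the saddle point and the minima on both sides kept as optimised at B3LYP-D3(BJ)/def2-SVP, the barrier in electronic energy above the minimum at the reactant end of the path in the gas phase comes to 33.0 kcal/mol at B3LYP-D3(BJ)/def2-SVP, 33.5 kcal/mol at B3LYP/6-31G(d), 39.8 kcal/mol at PBE0-D3(BJ)/def2-TZVP, 39.3 kcal/mol at ωB97X-D/def2-SVP and 40.3 kcal/mol at ωB97M-V/def2-TZVP.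

The blind forecast of 31.0 kcal/mol for the barrier in electronic energy above the minimum at the reactant end of the path at ωB97M-V/def2-TZVP//B3LYP-D3(BJ)/def2-SVP in the gas phase came out 9.3 kcal/mol too low.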